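The bonds to be made and broken can be read from the labelled reaction: `FC(F)(F)[C:8]1=[C:6](c2ccccc2)[C@@H:7]2CC[C@H:5]1[C:9]2=[O:3]>>[O+:3]#[C-:9].FC(F)(F)[C:8]1=[CH:5]CC[CH:7]=[C:6]1c1ccccc1`. C7-C9 and C5-C9 break, and no bond forms between atoms that were apart. C7-C6 and C8-C5 each rise to a double bond, C6-C8 drops to a single bond, and C9-O3 rises to a triple bond.

What holds these atoms in the reactant? C9, the carbonyl carbon, is a one-atom bridge between C5 and C7 across a six-membered ring. The remaining ring atoms are C6, which bears the phenyl group, C8, which bears the trifluoromethyl group, and two methylene carbons. With C9 and O3 gone, that six-membered ring remains and carries two double bonds. The step drawn here, read from left to right, is a cheletropic loss of carbon monoxide from a cyclic ketone to a diene.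

At which level was this step located? The saddle point and the minima on both sides were optimised at B3LYP-D3(BJ)/def2-SVP in the gas phase, and every other level here is a single point on those geometries. What stays open is how far each of those levels stands from the geometry's own, and how high the barrier comes out at each. The level is B3LYP-D3(BJ)/def2-SVP in the gas phase and the energies are given in electronic energy, unless something else is named; a barrier is counted from the reactant at its lowest located minimum.

What happens to the barrier when only the basis set is exchanged? In electronic energy in the gas phase, the change from B3LYP-D3(BJ)/def2-SVP to B3LYP-D3(BJ)/6-31G(d)//B3LYP-D3(BJ)/def2-SVP lowers the barrier, counted from the reactant at its lowest located minimum, by 1.1 kcal/mol.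

And with that same basis set and the dispersion term left out of the level? In electronic energy in the gas phase, the change from B3LYP-D3(BJ)/def2-SVP to B3LYP/6-31G(d)//B3LYP-D3(BJ)/def2-SVP moves the barrier, counted from the reactant at its lowest located minimum, by 0.0 kcal/mol, which counts as about the same.

And with the basis set of the geometry's own level and another functional in place? In electronic energy in the gas phase, the change from B3LYP-D3(BJ)/def2-SVP to PBE0-D3(BJ)/def2-SVP//B3LYP-D3(BJ)/def2-SVP raises the barrier, counted from the reactant at its lowest located minimum, by 6.6 kcal/mol.

How high is the barrier itself at each level, taken in the same order? The series opens with a barrier in electronic energy above the reactant at its lowest located minimum at B3LYP-D3(BJ)/def2-SVP in the gas phase that comes to 35.7 kcal/mol. Next stands a barrier in electronic energy above the reactant at its lowest located minimum at B3LYP-D3(BJ)/6-31G(d)//B3LYP-D3(BJ)/def2-SVP in the gas phase that comes to 34.6 kcal/mol. Beside it the calculation places a barrier in electronic energy above the reactant at its lowest located minimum at B3LYP/6-31G(d)//B3LYP-D3(BJ)/def2-SVP in the gas phase that comes to 35.6 kcal/mol. The series closes with a barrier in electronic energy above the reactant at its lowest located minimum at PBE0-D3(BJ)/def2-SVP//B3LYP-D3(BJ)/def2-SVP in the gas phase that comes to 42.3 kcal/mol.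

How do the two sides of the drawn reaction stand against each other, the bridged reactant on one side and carbon monoxide with the diene on the other? The optimised minima yield a 12.9 kcal/mol reaction energy in electronic energy between the separate, relaxed molecules of the two sides at B3LYP-D3(BJ)/def2-SVP in the gas phase. Next comes a 13.2 kcal/mol reaction energy in electronic energy between the separate, relaxed molecules of the two sides at B3LYP-D3(BJ)/6-31G(d)//B3LYP-D3(BJ)/def2-SVP in the gas phase. Then stands a 9.0 kcal/mol reaction energy in electronic energy between the separate, relaxed molecules of the two sides at B3LYP/6-31G(d)//B3LYP-D3(BJ)/def2-SVP in the gas phase. The series ends with a 23.4 kcal/mol reaction energy in electronic energy between the separate, relaxed molecules of the two sides at PBE0-D3(BJ)/def2-SVP//B3LYP-D3(BJ)/def2-SVP in the gas phase.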